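At the reactant end of the path, before any bond has started to change, two separate molecules are present, and the step as drawn is `C/[N+:9]([CH2-:1])=[CH:8]\C#N.COC(=O)[CH:3]=[CH2:6]>>COC(=O)[C@H:3]1[CH2:1][N:9](C)[C@@H:8](C#N)[CH2:6]1`. As drawn, from left to right, this step is a 1,3-dipolar cycloaddition of an azomethine ylide to an alkene. The ylide is `C/[N+:9]([CH2-:1])=[CH:8]\C#N`, and its reacting chain of three atoms runs from C1 through N9 to C8. N9 carries the formal positive charge and a methyl group. C1 carries the formal negative charge and is a methylene end, with two hydrogens and no other substituent. C8 is joined to N9 by a double bond and bears one hydrogen and a cyano group. The two ends of the ylide are therefore unlike: one is bare, the other holds the cyano group. The alkene is `COC(=O)[CH:3]=[CH2:6]`, methyl acrylate, with its double bond between C3 and C6. C3 bears one hydrogen and the methyl ester group, attached through the carbonyl carbon. C6 is a terminal methylene with two hydrogens. The alkene too has two unlike ends.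

Two new bonds join these molecules, each linking one end of the ylide to one end of the alkene. C8-C6 forms between the cyano-bearing carbon and the terminal methylene of the alkene. C1-C3 forms between the methylene end of the ylide and the ester-bearing carbon. C6-C3 drops to a single bond, and so does C8-N9. Nothing is broken outright, since every pair of atoms joined in the reactants stays joined in the product. The product is `COC(=O)[C@H:3]1[CH2:1][N:9](C)[C@@H:8](C#N)[CH2:6]1`, a pyrrolidine, whose ring has five members: one nitrogen and four carbons. Going round that ring from N9, one meets C1, C3, C6 and C8, and then N9 again. The ester group stays on C3, the cyano group on C8 and the methyl group on N9, while C1 and C6 are ring methylenes. C6 thus stands between the two substituted carbons, and N9 stands between C1 and C8. The formal charges of the ylide are gone from the drawn product, and C3 and C8 are drawn as stereocentres. The transition state on this path has the endo shape, with the ester carbonyl group s-cis to the C6-C3 double bond. How far have C8-C6 and C1-C3 come at its saddle point?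

Energies are electronic, at B3LYP-D3(BJ)/def2-SVP in the gas phase, counted from the complex of the two partners; how far a bond has come means the share made of its change in Wiberg bond order between the path's two ends. 1.7 kcal/mol up to the saddle point, -42.7 kcal/mol from end to end of the path. The saddle point has C8-C6 at 2.31 Å (bond order 0.31) and C1-C3 at 2.51 Å (bond order 0.20). The 258 steps of its class, computed alike, have a median of 27% for how far the two forming bonds have come at the saddle point, and eight of ten lie between 20% and 30%; here it is 22% on the mean: this step lies inside that span. Cut in two at their median reaction energy, -43.0 kcal/mol, these steps stand so: the more downhill half has its saddle points at a median of 26%, the other half at 27%: within a point of each other: in this class the two halves do not part; this step is of the less downhill half. Three classes computed alike, in the order of their median reaction energies, each with that median and with the median of how far the bonds have come at its saddle points: this step's own class, 258 steps: -43.0 kcal/mol, 27%; 43 steps of the kind a retro-Diels-Alder loss of an alkene from a bicyclooctadiene to an arene: -10.3 kcal/mol, 50%; 128 steps of the kind a loss of dihydrogen from a five-membered ring (a 1,4-elimination across the ring): +10.1 kcal/mol, 47%. On a next step of this step's class allow for 7 points to either side of the class's median: eight of ten or more of its steps lie within that. B3LYP-D3(BJ)/def2-SVP puts this step's reaction energy too high: on the same geometries ωB97M-V/def2-TZVP gives -53.3 kcal/mol. At ωB97M-V/def2-TZVP the median reaction energy for this step's class would be about -52 kcal/mol in place of -43.0 kcal/mol.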